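A forecaster looking at `C[C:4](=[CH2:2])/[CH:6]=[CH:3]/c1ccccc1.N#C[C:5]#[CH:1]>>C[C:4]1=[CH:6][C@@H:3](c2ccccc2)[CH:1]=[C:5](C#N)[CH2:2]1` would think first of the class of reaction. As drawn, from left to right, this step is a Diels-Alder reaction with an alkyne as the dienophile. Partner A is `[CH2:2]=[C:4](C)/[CH:6]=[CH:3]/c1ccccc1`, which bears C2, C3, C4 and C6, and partner B is `[CH:1]#[C:5]C#N`, which bears C1 and C5. Two bonds form, C2-C5 and C3-C1, so a ring of six carbons closes. C5 carries the cyano group, C3 the phenyl group and C4 the methyl group.

What would someone with only these structures want to settle? The barrier comes into it, and so do the lengths of the two forming bonds and the position of the transition state along the path. The forecaster judged the frontier-orbital gap to be moderate. It reasoned that the alkyne would have to bend and rehybridize, and it expected this to push the barrier up. The forecaster expected C2-C5 to be the shorter and more developed bond, between the open methylene end and the carbon with the cyano group. C3-C1 should stay the longer bond, held back by the phenyl group on C3. The forecaster reasoned that a strongly exothermic step would reach its transition state early, with both forming bonds still long.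

Each of these claims needs its own number. Is there an intermediate to look for at all? The path runs in one stage. What has to be known next, then, is the geometry of the saddle point. The optimised structure has a C2-C5 distance of 2.34 Å at the transition state. The forecast of 2.18 Å for C2-C5 turned out 0.16 Å too short. The other new bond shows a C3-C1 distance of 2.20 Å. The forecast of 2.42 Å for C3-C1 turned out 0.22 Å too long. Both bonds end as a C2-C5 distance of 1.51 Å at the product end of the path and a C3-C1 distance of 1.50 Å.

Distances alone leave open how much bonding exists at that point, and answering this takes a measure: charges are IAO charges and bond orders are Wiberg bond orders in the IAO basis, at B3LYP-D3(BJ)/def2-SVP. The new bonds stand at a bond order of 0.26 for C2-C5 at the transition state and a bond order of 0.33 for C3-C1. In the old framework the calculation has a bond order of 2.37 for C5-C1, a bond order of 1.54 for C2-C4 and a bond order of 1.46 for C6-C3. The central link of partner A carries a bond order of 1.32 for C4-C6. How far along is that? C2-C5 has covered 26% of the way to its product bond order, and C3-C1 has covered 32% of the way to its product bond order. The two forming bonds have made 29% of their change in bond order on average, and the calculation reports a synchronicity of 0.89 at the transition state. The blind forecast that the transition state would be early holds: the saddle point is early.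

Does charge pass between the partners on the way there? Partner A has given up 0.16 e of charge at the transition state, and partner B has taken up 0.16 e of charge at the transition state.

That leaves the energy, and its terms must be fixed before any figure can mean anything. Unless something else is named, an energy here is an electronic energy with zero-point energy at M06-2X/def2-TZVP on geometries from B3LYP-D3(BJ)/def2-SVP in the gas phase and a barrier is counted from the separated molecules. For the step as a whole the calculation has a -57.0 kcal/mol reaction energy at M06-2X/def2-TZVP//B3LYP-D3(BJ)/def2-SVP in the gas phase, in electronic energy with zero-point energy, between the separate, relaxed molecules of the two sides. What does the saddle point cost each partner in shape? The electronic distortion energy of partner A at B3LYP-D3(BJ)/def2-SVP in the gas phase, 16.0 kcal/mol, is larger than that of partner B, 13.1 kcal/mol. And what comes back from their contact? The 16.0 kcal/mol of electronic energy to distort partner A, the 13.1 kcal/mol of electronic energy to distort partner B and the electronic interaction energy of -15.1 kcal/mol between them add up to the barrier of 14.0 kcal/mol in electronic energy above the separated molecules at B3LYP-D3(BJ)/def2-SVP in the gas phase. Does the medium matter? The barrier, counted from the separated molecules, moves by 0.1 kcal/mol on the way from the gas phase into the SMD (solvation model based on density) continuum model of acetonitrile, at B3LYP-D3(BJ)/def2-SVP, in electronic energy: the two values count as about the same. Does the figure depend on the method? One set of structures, the saddle point and the minima on both sides as optimised at B3LYP-D3(BJ)/def2-SVP, gives a barrier in electronic energy with zero-point energy above the separated molecules in the gas phase of 14.5 kcal/mol at B3LYP-D3(BJ)/def2-SVP, 16.5 kcal/mol at B3LYP-D3(BJ)/def2-TZVP, 12.4 kcal/mol at PBE0-D3(BJ)/def2-SVP, 13.8 kcal/mol at PBE0-D3(BJ)/def2-TZVP and 19.5 kcal/mol at M06-2X/def2-TZVP. The blind forecast of 20.0 kcal/mol for the barrier in electronic energy with zero-point energy above the separated molecules at M06-2X/def2-TZVP//B3LYP-D3(BJ)/def2-SVP in the gas phase turned out 0.5 kcal/mol too high, which counts as a hit.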